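In `C[C:1](C)=[S+:2][O-:7]` the carbon C1 carries two methyl groups and is doubly bonded to S2. S2 bears the formal positive charge, and the attached O7 bears the formal negative charge. In `Fc1c(F)c(F)c([C:6]#[CH:9])c(F)c1F` a triple bond joins C6 to C9. C6 carries a benzene ring with five fluorine atoms, and C9 carries a hydrogen atom. The three atoms C1, S2 and O7 thus offer two ends, C1 and O7, and the triple bond offers two carbons, so two pairings are open. The path named substituted carbon at oxygen joins C1 to C9 and O7 to C6, as in `C[C:1](C)=[S+:2][O-:7].Fc1c(F)c(F)c([C:6]#[CH:9])c(F)c1F>>C[C:1]1(C)[S:2][O:7][C:6](c2c(F)c(F)c(F)c(F)c2F)=[CH:9]1`. The path named substituted carbon at carbon joins C1 to C6 and O7 to C9, as in `C[C:1](C)=[S+:2][O-:7].Fc1c(F)c(F)c([C:6]#[CH:9])c(F)c1F>>C[C:1]1(C)[S:2][O:7][CH:9]=[C:6]1c1c(F)c(F)c(F)c(F)c1F`. In each path two new bonds form, C1-S2 drops to a single bond, and the triple bond between C6 and C9 becomes a double bond. The products are the five-membered rings `CC1(C)C=C(c2c(F)c(F)c(F)c(F)c2F)OS1` and `CC1(C)SOC=C1c1c(F)c(F)c(F)c(F)c1F`, which differ in the place of the fluorinated ring.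

The forecaster reasoned that the two methyl groups on C1 would push electron density into the three-atom system. The forecaster thought that the occupied frontier orbital would have its largest lobe on C1. The forecaster argued that the fluorinated ring would leave the triple bond electron poor. Attack at C9 should then let developing negative charge sit on C6. Electronic preference should therefore join C1 to C9 and O7 to C6. The forecaster judged that the two methyl groups on C1 and the ring on C6 would get in each other's way. The forecaster expected that the substituted carbon at oxygen path would have the lower barrier.

Now the energies. Energies are given in electronic energy at ωB97M-V/def2-TZVP//B3LYP-D3(BJ)/def2-SVP in the gas phase, unless something else is named, and a barrier is counted from the separated molecules. The blind forecast that the substituted carbon at oxygen path would have the lower barrier does not hold: the barrier in electronic energy above the separated molecules at ωB97M-V/def2-TZVP//B3LYP-D3(BJ)/def2-SVP in the gas phase on the substituted carbon at oxygen path, 22.1 kcal/mol, and that on the substituted carbon at carbon path, 21.9 kcal/mol, are about the same. In the calculation, the barrier in electronic energy above the separated molecules at ωB97M-V/def2-TZVP//B3LYP-D3(BJ)/def2-SVP in the gas phase of the substituted carbon at carbon path and that of the substituted carbon at oxygen path lie 0.2 kcal/mol apart, which counts as about the same. The substituted carbon at carbon path and the substituted carbon at oxygen path lie too close to name a winner.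

Next come the saddle points themselves, where the reacting atoms form a ring of five atoms in each case. Charges are IAO charges and bond orders are Wiberg bond orders in the IAO basis, at B3LYP-D3(BJ)/def2-SVP. The optimised structure of one saddle point has 2.04 Å for C1-C9 and 2.46 Å for O7-C6 at the transition state of the substituted carbon at oxygen path, and the other has 2.48 Å for C1-C6 and 1.89 Å for O7-C9 at the transition state of the substituted carbon at carbon path. The transition state is early in both paths. At the transition state of the substituted carbon at oxygen path, C1-C9 is further along than O7-C6.

The charges give a further view of the two structures. For the carbon terminus of the three-atom unit, the charge on C1 at the transition state of the substituted carbon at oxygen path, -0.09 e, and that at the transition state of the substituted carbon at carbon path, -0.09 e, are about the same. For the oxygen terminus, the charge on O7 at the transition state of the substituted carbon at carbon path, -0.64 e, is more positive than that at the transition state of the substituted carbon at oxygen path, -0.74 e. The carbons of the former triple bond can be read in the same way. The saddle point joining C1 to C9 has C9 with a charge of -0.20 e at the transition state of the substituted carbon at oxygen path and C6 with a charge of 0.03 e. The saddle point joining C1 to C6 has C9 with a charge of -0.07 e at the transition state of the substituted carbon at carbon path and C6 with a charge of -0.12 e.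

A second pair of barriers stands beside the first: the barrier in electronic energy above the separated molecules at B3LYP-D3(BJ)/def2-SVP in the gas phase on the substituted carbon at oxygen path, 11.1 kcal/mol, and that on the substituted carbon at carbon path, 10.5 kcal/mol, are about the same. For the two ring products, the reaction energy in electronic energy between the separate, relaxed molecules of the two sides at ωB97M-V/def2-TZVP//B3LYP-D3(BJ)/def2-SVP in the gas phase on the substituted carbon at oxygen path, -47.2 kcal/mol, is higher than that on the substituted carbon at carbon path, -48.3 kcal/mol.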